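Let us start with the bonds you have to make and break, and you read them off this reaction: `[H]/N=[C:4](\[C:7]#[CH:6])[CH:5]=C>>[H]/N=[c:4]1\[cH:6][c:7]1[CH:5]=C`. C5-C7 forms, C4-C6 forms, C4-C5 breaks, and C7-C6 drops to a double bond. What does that do to the skeleton? C4 carries the imine nitrogen, the alkyne through C7 and the vinyl group through C5. The vinyl group leaves C4 and ends up on C7, and C6, the terminal carbon of the alkyne, closes onto C4. So the product holds a three-membered ring of C4, C6 and C7, with the imine nitrogen still on C4.

At the saddle point the reacting atoms form a ring of four atoms. That saddle point and the minima on both sides were optimised at B3LYP-D3(BJ)/def2-SVP, and every other level here is a single point on those geometries. What do you have to ask now? How high is the barrier at each level, and how far does each number lie from the one at the geometry's own level?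

First the convention: energies are given in electronic energy at B3LYP-D3(BJ)/def2-SVP in the gas phase, unless something else is named, and a barrier is counted from the minimum at the reactant end of the path. The calculation starts you off with a 78.4 kcal/mol barrier in electronic energy above the minimum at the reactant end of the path at B3LYP-D3(BJ)/def2-SVP in the gas phase. Next in line stands a 78.2 kcal/mol barrier in electronic energy above the minimum at the reactant end of the path at B3LYP/def2-SVP//B3LYP-D3(BJ)/def2-SVP in the gas phase. What do the remaining two levels give? One of them yields an 81.4 kcal/mol barrier in electronic energy above the minimum at the reactant end of the path at M06-2X/def2-TZVP//B3LYP-D3(BJ)/def2-SVP in the gas phase. The other yields an 81.8 kcal/mol barrier in electronic energy above the minimum at the reactant end of the path at ωB97M-V/def2-TZVP//B3LYP-D3(BJ)/def2-SVP in the gas phase.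

And the two ends of the path, how do they lie to each other? Again you begin at the geometry's own level, with a reaction energy of 9.3 kcal/mol in electronic energy between the minima at the two ends of the path at B3LYP-D3(BJ)/def2-SVP in the gas phase. Then you have a reaction energy of 8.9 kcal/mol in electronic energy between the minima at the two ends of the path at B3LYP/def2-SVP//B3LYP-D3(BJ)/def2-SVP in the gas phase. The third entry is a reaction energy of 8.5 kcal/mol in electronic energy between the minima at the two ends of the path at M06-2X/def2-TZVP//B3LYP-D3(BJ)/def2-SVP in the gas phase. The fourth is a reaction energy of 10.7 kcal/mol in electronic energy between the minima at the two ends of the path at ωB97M-V/def2-TZVP//B3LYP-D3(BJ)/def2-SVP in the gas phase.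

Now for the shifts of the barrier, level by level, in the same order. In electronic energy in the gas phase, the change from B3LYP-D3(BJ)/def2-SVP to B3LYP/def2-SVP//B3LYP-D3(BJ)/def2-SVP moves the barrier, counted from the minimum at the reactant end of the path, by 0.2 kcal/mol, which counts as about the same. Next, in electronic energy in the gas phase, the change from B3LYP-D3(BJ)/def2-SVP to M06-2X/def2-TZVP//B3LYP-D3(BJ)/def2-SVP raises the barrier, counted from the minimum at the reactant end of the path, by 3.1 kcal/mol. And for the remaining level, in electronic energy in the gas phase, the change from B3LYP-D3(BJ)/def2-SVP to ωB97M-V/def2-TZVP//B3LYP-D3(BJ)/def2-SVP raises the barrier, counted from the minimum at the reactant end of the path, by 3.5 kcal/mol.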